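Start with what sits around the reacting atoms. `C[Si](C)(C)c1ccc[c:6]([C:3](=O)[N:8]=[N+:1]=[N-:5])c1>>C[Si](C)(C)c1ccc[c:6]([N:8]=[C:3]=O)c1.[N:1]#[N:5]` Ring carbon C6 carries the carbonyl carbon C3, and C3 carries the azide chain, with N8 bonded to C3, then N1, then N5 at the far end. C3 keeps its oxygen on both sides of the arrow. A trimethylsilyl group sits on the same ring, meta to C6.

Reading across the arrow, C6-N8 forms, while C6-C3 and N8-N1 break. So the ring moves from C3 over to N8, and N1 and N5 leave as dinitrogen. C3-N8 rises to a double bond in the isocyanate, and N1-N5 rises to a triple bond in the dinitrogen.

The step drawn here, read from left to right, is a Curtius rearrangement.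

What should a chemist make of this drawing? The forecaster reasoned that the silyl group should change very little from its meta seat. The barrier was then expected to lie close to that of plain benzoyl azide. The departing dinitrogen was expected to be the motion that leads at the transition state. N8-N1 should be a weak, largely broken link by then, and C6-N8 should still be long. The forecaster judged the cleavage of N8-N1 to be further along than the formation of C6-N8.

Now for the top of the climb. The calculation finds a saddle point with a single imaginary frequency of 581i cm-1. Of the stretching of the three forming and breaking bonds in the imaginary mode, N8-N1 makes up 70%. The starting azide has N8-N1 measuring 1.24 Å at the reactant end of the path and C6-C3 measuring 1.49 Å, and the isocyanate has C6-N8 measuring 1.39 Å at the product end of the path. The optimised saddle-point structure has 2.12 Å for C6-N8 and 1.56 Å for C6-C3 and 1.76 Å for N8-N1 at the transition state. The forecast of 1.75 Å for N8-N1 is 0.01 Å shorter than the calculated value and counts as a hit. On the forming bond, the forecast of 2.05 Å for C6-N8 is 0.07 Å shorter than the calculated value and counts as a hit.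

How far has each bond come? By bond order is meant the Wiberg bond order in the IAO basis, by charge the IAO charge, at B3LYP-D3(BJ)/def2-SVP. N8-N1 has made 64% of its change in bond order at the transition state, while C6-N8 has made 16% of its change in bond order. C6-C3 has made 21% of its change in bond order, and along the path C6-C3 lags behind N8-N1. The bond order of C6-C3 at the transition state, 0.80, is larger than that of N8-N1, 0.52. At the same point the structure has a bond order of 1.41 for C3-N8 at the transition state and a bond order of 2.85 for N1-N5. Concerning the two bonds at N8, the blind forecast that N8-N1 would be further along than C6-N8 at the transition state holds: at the transition state, C6-N8 is less advanced than N8-N1. Along the path N8-N1 changes before C6-N8. Seen along the whole path, along the path the bonds change in one stage, and the saddle point is early.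

How high is the climb, then? For the energies, unless something else is named, an energy here is a free energy (harmonic, 1 atm) at ωB97M-V/def2-TZVP on geometries from B3LYP-D3(BJ)/def2-SVP in the gas phase, and a barrier is counted from the reactant at its lowest located minimum. The calculation puts the step at a 27.0 kcal/mol barrier in free energy (harmonic, 1 atm) above the reactant at its lowest located minimum at ωB97M-V/def2-TZVP//B3LYP-D3(BJ)/def2-SVP in the gas phase. The blind forecast of 28.0 kcal/mol for the barrier in free energy (harmonic, 1 atm) above the reactant at its lowest located minimum at ωB97M-V/def2-TZVP//B3LYP-D3(BJ)/def2-SVP in the gas phase lies 1.0 kcal/mol over the calculated value and counts as a hit. The step ends at a reaction energy of -65.8 kcal/mol in free energy (harmonic, 1 atm) between the separate, relaxed molecules of the two sides at ωB97M-V/def2-TZVP//B3LYP-D3(BJ)/def2-SVP in the gas phase.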